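We begin with what sits on the board, the ring `C[C@@H:9]1[C:7](c2ccoc2)=[CH:3][CH2:8][S:5]1(=O)=O`. It has five atoms, and one of them is a sulfur carrying two oxygens. Going round from the sulfur, S5 is bonded to C9, and C9 carries a methyl group and one hydrogen. Next to C9 stands C7, which carries a furyl group. C7 is joined by a double bond to C3, and C3 bears one hydrogen. C8 is a methylene carbon bonded to C3 and to S5.

What has to happen can be read from the two sides of `C[C@@H:9]1[C:7](c2ccoc2)=[CH:3][CH2:8][S:5]1(=O)=O>>C/[CH:9]=[C:7](/c1ccoc1)[CH:3]=[CH2:8].O=[S:5]=O`. C9-S5 breaks and C8-S5 breaks. C9-C7 rises to a double bond, C3-C8 rises to a double bond, and C7-C3 drops to a single bond. The sulfur leaves with its two oxygens as `O=S=O`, and the carbon chain stays behind as a diene. The fork lies at the new double bond on C9. One path ends in the E-alkene `C=C/C(=C\C)c1ccoc1`, the other in the Z-alkene `C=C/C(=C/C)c1ccoc1`. We write the same bond changes for both, and the paths go by the names of their alkenes.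

Before we look at any number, we hear out a blind forecast made from the structures alone. The forecaster reasoned that the two paths would differ in the sense of the twist at C9. On the way to the Z-alkene the methyl would swing outward and end cis to the furyl group. On the way to the E-alkene it would swing inward, into the interior of the forming diene. The forecaster thought that the inward methyl would pass close to the hydrogen on C8. The outward methyl would approach the furyl group on C7. The forecaster judged that this second contact would be the softer one because the slender furyl ring could rotate out of the diene plane. The forecaster expected that the Z-alkene path would have the lower barrier, and that the gap would be set by how softly the furyl group gives way.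

What follows is electronic energy at ωB97M-V/def2-TZVP on geometries from B3LYP-D3(BJ)/def2-SVP in the gas phase wherever nothing else is named, with each barrier counted from the reactant at its lowest located minimum. On the order of the two barriers: the blind forecast that the Z-alkene path would have the lower barrier holds: the barrier in electronic energy above the reactant at its lowest located minimum at ωB97M-V/def2-TZVP//B3LYP-D3(BJ)/def2-SVP in the gas phase on the Z-alkene path, 34.4 kcal/mol, is lower than that on the E-alkene path, 38.5 kcal/mol. The blind forecast of 1.5 kcal/mol for the gap by which the Z-alkene path would lie below the other, both barriers taken in electronic energy above the reactant at its lowest located minimum at ωB97M-V/def2-TZVP//B3LYP-D3(BJ)/def2-SVP in the gas phase, came out 2.6 kcal/mol too small. Across the pair, the Z-alkene path is favoured over the E-alkene path, of the paths computed, and the barrier in electronic energy above the reactant at its lowest located minimum at ωB97M-V/def2-TZVP//B3LYP-D3(BJ)/def2-SVP in the gas phase of the Z-alkene path lies 4.1 kcal/mol below that of the E-alkene path.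

Now we walk up to the two saddle points themselves, and for that we need a yardstick: bond orders are Wiberg bond orders in the IAO basis, at B3LYP-D3(BJ)/def2-SVP. The transition state is central in both paths. The E-alkene saddle point shows lengths of 2.16 Å for C9-S5 and 2.51 Å for C8-S5 at the E-alkene transition state, and C8-S5 has covered 67% of the way to its product bond order. Comparing its two breaking bonds, at the E-alkene transition state, C9-S5 is less advanced than C8-S5. The Z-alkene saddle point shows lengths of 2.16 Å for C9-S5 and 2.42 Å for C8-S5 at the Z-alkene transition state, and C8-S5 has covered 61% of the way to its product bond order. The same comparison on this path reads as follows in the structure: at the Z-alkene transition state, C8-S5 is further along than C9-S5.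

Where the two paths meet is quickly said: the two paths are about the same in the C9-S5 distance and the share of its change in bond order that C9-S5 has made, all at the transition state. The pair parts at the other carbon-sulfur bond, where C8-S5 at the Z-alkene transition state, 2.42 Å, is shorter than that bond at the E-alkene transition state, 2.51 Å. Its bond order comes next: the share of its change in bond order that C8-S5 has made at the Z-alkene transition state, 61%, is smaller than that at the E-alkene transition state, 67%.

Next we look across to the two sides of the reaction, and there the reaction energy in electronic energy between the separate, relaxed molecules of the two sides at ωB97M-V/def2-TZVP//B3LYP-D3(BJ)/def2-SVP in the gas phase on the E-alkene path, 20.6 kcal/mol, and that on the Z-alkene path, 20.0 kcal/mol, are about the same. Beside the main barriers stands a second pair: the barrier in electronic energy above the reactant at its lowest located minimum at B3LYP-D3(BJ)/def2-SVP in the gas phase on the Z-alkene path, 21.3 kcal/mol, is lower than that on the E-alkene path, 23.5 kcal/mol.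

Does the barrier go along with the C8-S5 distance at the transition state?

In this pair the lower barrier in electronic energy above the reactant at its lowest located minimum at ωB97M-V/def2-TZVP//B3LYP-D3(BJ)/def2-SVP in the gas phase goes with the shorter C8-S5 distance at the transition state.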